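`C[C:7](=O)/[C:2](C)=[C:1](/C)[C:8](N)=O`

Which groups sit on the reacting atoms? C1 and C2 are the two carbons of the double bond in `C[C:7](=O)/[C:2](C)=[C:1](/C)[C:8](N)=O`, and each bears a methyl group. C1 also bears C8, the carbonyl carbon of a primary amide. C2 also bears C7, the carbonyl carbon of an acetyl group. C8 therefore carries an oxygen, a nitrogen and C1, while C7 carries an oxygen, a methyl group and C2. None of these four carbons bears a hydrogen. As drawn, the acetyl group and the amide group stand on the same side of the double bond.

What does this step do to that skeleton? It is written `C[C:7](=O)/[C:2](C)=[C:1](/C)[C:8](N)=O>>C[C:7](=O)[C:8](N)=O.C[C:1]#[C:2]C`. By its class are meant the steps of two public data sets, computed anew, that share its pattern of bonds formed, broken and changed in order between the same elements.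

Which bonds are lost? Two bonds break, and they are the two that tie the carbonyl carbons to the alkene carbons: C8-C1 breaks and C7-C2 breaks.

Which bonds are gained? In the same step C8-C7 forms, directly between the two carbonyl carbons, and C1-C2 rises to a triple bond.

What shape do the reacting atoms take on the way? At the saddle point, C1, C2, C7 and C8 form a ring of four atoms.

What is new in the products? The single reactant gives two molecules. In `C[C:7](=O)[C:8](N)=O`, C7 keeps its oxygen and methyl group and C8 keeps its oxygen and nitrogen, and each now has the other as its carbon neighbour. In `C[C:1]#[C:2]C`, the new triple bond joins C1 and C2, and each of these carbons bears one methyl group.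

Gas phase, electronic energies, barriers from the minimum at the reactant end of the path; the geometries come from B3LYP-D3(BJ)/def2-SVP. The barrier of this step: 89.7 kcal/mol at M06-2X/def2-TZVP; 90.8 kcal/mol at ωB97M-V/def2-TZVP; the move, +1.1 kcal/mol. In its class, 64 steps computed alike, the same change comes to -0.1 kcal/mol in the median and to between -2.3 kcal/mol and +1.7 kcal/mol in eight of ten: this step lies inside that span. Between M06-2X/def2-TZVP and ωB97M-V/def2-TZVP the class's median move is small, -0.1 kcal/mol: on a next step of this class computed alike it is the allowance that counts: 2.2 kcal/mol around the barrier at M06-2X/def2-TZVP with the median added, as in eight of ten or more of these steps. For this step too the sum came within the allowance: 89.6 kcal/mol, 1.2 kcal/mol from its barrier at ωB97M-V/def2-TZVP; without the median added the miss is 1.1 kcal/mol; this step is itself among the 64 steps counted.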